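`[H]/[N:8]=[N:1]/[C:6](C)=[C:9]=O`

Bonds to make and break, that is where I start. One new bond: N8-C9 forms. Nothing on my list breaks outright. The rest is reshuffling of bond orders along the chain.

Let me look at the reactant, `[H]/[N:8]=[N:1]/[C:6](C)=[C:9]=O`. N8 carries the hydrogen and is doubly bonded to N1. N1 is attached to C6. C6 bears the methyl group and is doubly bonded to C9. C9 is doubly bonded to oxygen at the end of the chain. So the chain runs N8, N1, C6, C9, and its two ends are the atoms that must meet.

Now the product, `C[C:6]1=[N:1][NH:8][C:9]1=O`. N8 is joined to C9, so a ring of four atoms is closed. The other changes I read off the drawing. C6-C9 drops to a single bond. C6-N1 rises to a double bond. N1-N8 drops to a single bond. The carbon-oxygen double bond at C9 stays as drawn, and N8 keeps its hydrogen.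

At the saddle point the reacting atoms form a ring of four atoms: N8, N1, C6 and C9. I commit to that picture and move on.

How high is the barrier for closing this ring? And how much does the answer depend on the level at which I ask? I need a convention before any energy: barriers are counted from the minimum at the reactant end of the path; unless something else is named they are given in electronic energy, in the gas phase, at B3LYP-D3(BJ)/def2-SVP. The saddle point and the minima on both sides were optimised at that level, and every other level is a single point on those structures.

At the geometry's own level the closure costs a 12.1 kcal/mol barrier in electronic energy above the minimum at the reactant end of the path at B3LYP-D3(BJ)/def2-SVP in the gas phase. Across the whole step I get a -5.3 kcal/mol reaction energy in electronic energy between the minima at the two ends of the path at B3LYP-D3(BJ)/def2-SVP in the gas phase.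

Next, the neighbour by name. There I find a 12.0 kcal/mol barrier in electronic energy above the minimum at the reactant end of the path at B3LYP/def2-SVP//B3LYP-D3(BJ)/def2-SVP in the gas phase. Against the home level, in electronic energy in the gas phase, the change from B3LYP-D3(BJ)/def2-SVP to B3LYP/def2-SVP//B3LYP-D3(BJ)/def2-SVP moves the barrier, counted from the minimum at the reactant end of the path, by 0.1 kcal/mol, which counts as about the same. The step as a whole comes with a -5.5 kcal/mol reaction energy in electronic energy between the minima at the two ends of the path at B3LYP/def2-SVP//B3LYP-D3(BJ)/def2-SVP in the gas phase.

Now another name, with another basis set. The single points yield a 15.8 kcal/mol barrier in electronic energy above the minimum at the reactant end of the path at M06-2X/def2-TZVP//B3LYP-D3(BJ)/def2-SVP in the gas phase. As for the shift, in electronic energy in the gas phase, the change from B3LYP-D3(BJ)/def2-SVP to M06-2X/def2-TZVP//B3LYP-D3(BJ)/def2-SVP raises the barrier, counted from the minimum at the reactant end of the path, by 3.7 kcal/mol. Between the ends of the path stands a -6.5 kcal/mol reaction energy in electronic energy between the minima at the two ends of the path at M06-2X/def2-TZVP//B3LYP-D3(BJ)/def2-SVP in the gas phase.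

One level remains. The ring closure has a 13.8 kcal/mol barrier in electronic energy above the minimum at the reactant end of the path at ωB97M-V/def2-TZVP//B3LYP-D3(BJ)/def2-SVP in the gas phase. The product end gives a -8.5 kcal/mol reaction energy in electronic energy between the minima at the two ends of the path at ωB97M-V/def2-TZVP//B3LYP-D3(BJ)/def2-SVP in the gas phase. Set against the home level, in electronic energy in the gas phase, the change from B3LYP-D3(BJ)/def2-SVP to ωB97M-V/def2-TZVP//B3LYP-D3(BJ)/def2-SVP raises the barrier, counted from the minimum at the reactant end of the path, by 1.7 kcal/mol.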